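Bonds to track in `CC/[C:6]([CH2:2]C)=[O+:5]/[O-:3]>>CC/[C:6](=[CH:2]\C)[O:5][OH:3]`: H2-O3 forms, H2-C2 breaks. As drawn, from left to right, this step is a 1,4-shift of a hydrogen from the syn alkyl group of a carbonyl oxide to its end oxygen. The reactant, `CC[C:6]([CH2:2]C)=[O+:5][O-:3]`, is a carbonyl oxide: C6 is double-bonded to O5, O5 carries the formal plus charge, and the end oxygen O3 carries the formal minus charge. C6 bears two ethyl groups. C2 is the methylene carbon of one of them, and it holds H2, one other hydrogen and a methyl group. The product, `C/[CH:2]=[C:6](\CC)[O:5][OH:3]`, is a vinyl hydroperoxide. H2 passes from C2 to O3, and both formal charges are gone. C2-C6 rises to a double bond. C6-O5 drops to a single bond. Note for later: in the product, O3 is the hydroxyl end of the peroxide unit, joined to O5 and the former H2, and C6 holds O5, C2 and the remaining ethyl group. One level serves throughout, B3LYP-D3(BJ)/def2-SVP, and the energies are electronic; every barrier is taken from the reactant at its lowest located minimum; the geometries are those optimised in the gas phase, and a solvent model enters by single-point energies on them. This step has a barrier of 15.8 kcal/mol in the gas phase and one of 17.4 kcal/mol in a conductor-like polarizable continuum model of toluene; the shift with the change of medium is +1.6 kcal/mol. Looking at all 62 counted steps of this class, the barrier shifts by a median of +1.0 kcal/mol, in eight of ten steps by +0.5 kcal/mol to +1.6 kcal/mol; this step belongs to those counted and lies at the upper edge of that span. For a further step that belongs to this class, the barrier in the conductor-like model of toluene is estimated as the one in the gas phase plus 1.0 kcal/mol; the margin that goes with the estimate is 0.6 kcal/mol, the span's greatest distance from the median; that margin is on the change of medium alone; the margin of this class is larger than half of its median shift (0.6 kcal/mol against 1.0 kcal/mol): in eight of ten counted steps the barrier shifts the same way, by +0.5 kcal/mol at one end and +1.6 kcal/mol at the other. Taking this step as the case, 15.8 kcal/mol plus 1.0 kcal/mol is 16.8 kcal/mol; computed in the conductor-like model of toluene, the barrier is 17.4 kcal/mol; the gap, 0.6 kcal/mol, lies inside the margin; had nothing been added, 1.6 kcal/mol would lie between the two.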